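What would you think on seeing `C#CC#C[C@H]1CO1` turn into `[CH+]=C=[C-]/C=C1/CO1`? The forecaster thought at once of a hydrogen hopping from one carbon to its neighbour. Let us read the drawing with the labels on: `C#C[C:5]#[C:9][C@H:6]1CO1>>[CH+]=C=[C-:5]/[CH:9]=[C:6]1/CO1`. H6 sits on C6, a carbon of the three-membered ring that also holds the oxygen. C9 is the next atom along, the end of a chain with two triple bonds. In this step C6-H6 breaks and C9-H6 forms. C6, H6 and C9 make up a ring of three atoms at the saddle point. In the product as drawn, C9 carries the former H6, C6 is joined to C9 by a double bond outside the small ring, C5-C9 has dropped from a triple to a single bond, the terminal triple bond and the single bond that linked it to C5 have both become double bonds, and C5 carries a formal negative charge.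

How did the forecaster go on from there? It reasoned that turning an internal triple bond into a two-valent carbon at C5 should cost a great deal of energy. It expected the remaining terminal alkyne to give back only a small part of that cost. The forecaster thought that a double bond outside the small ring at C6 would add a further cost. It also held that the migrating hydrogen would get no help from a lone pair or from a polarized partner. The forecaster mistakenly judged that the ring oxygen could not support either developing charge, when in fact its lone pair can help to stabilize a positive charge on the neighbouring C6. On the barrier, you should therefore picture a guess of a very high climb. The forecaster reasoned that the product would lie high, so the saddle point should look like the product. It expected the old bond to H6 to be considerably stretched there, and it expected the new one to be close to its final length.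

Now to the calculation. Start with geometry. The hydrogen begins with C6-H6 at 1.10 Å at the reactant end of the path. How does the saddle point look? The calculation gives C9-H6 at 1.24 Å and C6-H6 at 1.52 Å at the transition state. The journey of H6 ends with C9-H6 at 1.10 Å at the product end of the path. As for the course of the path, the path runs in one stage.

How far have the bonds changed at the top? A word on the measures: the charges are IAO charges and the bond orders are of Wiberg's kind, in the IAO basis, at B3LYP-D3(BJ)/def2-SVP. By these measures, C9-H6 stands at 56% of its change in bond order at the transition state, and C6-H6 stands at 65% of its change in bond order. The calculation also gives a synchronicity of 0.93 at the transition state. What about the charges on the three atoms? At the start the calculation puts 0.06 e on C6 at the reactant end of the path, 0.15 e on H6 and -0.02 e on C9. At the top it puts 0.23 e on C6 at the transition state, 0.21 e on H6 and -0.18 e on C9.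

Now you need the energies, and a convention for them: barriers are counted from the minimum at the reactant end of the path; unless something else is named they are given in electronic energy, in the gas phase, at ωB97M-V/def2-TZVP//B3LYP-D3(BJ)/def2-SVP. The calculation gives a 79.5 kcal/mol barrier in electronic energy above the minimum at the reactant end of the path at ωB97M-V/def2-TZVP//B3LYP-D3(BJ)/def2-SVP in the gas phase. For the whole step it gives a reaction energy of 42.2 kcal/mol in electronic energy between the minima at the two ends of the path at ωB97M-V/def2-TZVP//B3LYP-D3(BJ)/def2-SVP in the gas phase.

That leaves the guesses, one at a time. On the height of the climb, the blind forecast of 72.0 kcal/mol for the barrier in electronic energy above the minimum at the reactant end of the path at ωB97M-V/def2-TZVP//B3LYP-D3(BJ)/def2-SVP in the gas phase came out 7.5 kcal/mol too low. On the forming bond, the blind forecast of 1.28 Å for C9-H6 at the transition state came out 0.04 Å too long, which counts as a hit. On the breaking bond, the forecast of 1.42 Å for C6-H6 came out 0.10 Å too short, which counts as a hit. And on the place of the saddle point along the path, the blind forecast that the transition state would be late holds: the saddle point is late.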